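What does "the barrier" of this step mean, when one saddle point carries several numbers?

Look at the drawing first: `C1C[N+:4]([O-:9])=[CH:2]C1.CC/[CH:6]=[N:1]/C>>CC[C@H:6]1[O:9][N:4]2CCC[C@@H:2]2[N:1]1C`. The left-hand molecule is a five-membered ring with three methylene groups. In it, N4 bears a formal plus charge and carries O9, which bears a formal minus charge, and N4 is double-bonded to C2, a carbon with one hydrogen. In the imine, C6 carries an ethyl group and a hydrogen, N1 carries a methyl group, and C6 is double-bonded to N1.

As drawn, from left to right, this step is a 1,3-dipolar cycloaddition of a nitrone to an imine.

C2-N1 forms, and O9-C6 forms. C2-N4 drops to a single bond, and so does N1-C6. At the transition state the reacting atoms form a ring of five atoms, in the exo arrangement.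

So let us put the open matters as questions. How high does the saddle point lie? Measured from what: the two molecules apart, or the two lying side by side? What happens to the number under another method, or in a continuum solvent?

We need a convention before any height: energies are given in electronic energy at ωB97M-V/def2-TZVP//B3LYP-D3(BJ)/def2-SVP in the gas phase and a barrier is counted from the separated molecules, unless something else is named. On that convention, the step has a 10.1 kcal/mol barrier above the separated molecules, in electronic energy at ωB97M-V/def2-TZVP//B3LYP-D3(BJ)/def2-SVP in the gas phase.

Now move the zero. The two partners also form a complex, a minimum at the reactant end of the path. The same saddle point has a 16.4 kcal/mol barrier above the complex of the two partners, in electronic energy at ωB97M-V/def2-TZVP//B3LYP-D3(BJ)/def2-SVP in the gas phase.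

The distance between the two zeros can also be read at the level of the geometries. Counted from the complex of the two partners the barrier in electronic energy at B3LYP-D3(BJ)/def2-SVP in the gas phase is 8.0 kcal/mol higher than counted from the separated molecules. One caution: in a basis of this size each partner borrows the other's basis functions once the two are close, which lowers the complex and the transition state by a few kcal/mol against the separated molecules (basis-set superposition).

Next, leave the structures alone and change the method for the energy. One set of structures, the saddle point and the minima on both sides as optimised at B3LYP-D3(BJ)/def2-SVP, gives a barrier in electronic energy above the separated molecules in the gas phase of 7.2 kcal/mol at B3LYP-D3(BJ)/def2-SVP, 11.3 kcal/mol at M06-2X/def2-TZVP, 10.8 kcal/mol at ωB97X-D/6-311+G(d,p), 8.2 kcal/mol at ωB97X-D/def2-SVP and 10.1 kcal/mol at ωB97M-V/def2-TZVP.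

Three of those values can also be read as shifts. With B3LYP-D3(BJ)/def2-SVP as the reference, M06-2X/def2-TZVP//B3LYP-D3(BJ)/def2-SVP gives a barrier, counted from the separated molecules, that is 4.1 kcal/mol higher, in electronic energy in the gas phase. In the same way, with B3LYP-D3(BJ)/def2-SVP as the reference, ωB97X-D/6-311+G(d,p)//B3LYP-D3(BJ)/def2-SVP gives a barrier, counted from the separated molecules, that is 3.6 kcal/mol higher, in electronic energy in the gas phase. Likewise, with B3LYP-D3(BJ)/def2-SVP as the reference, ωB97X-D/def2-SVP//B3LYP-D3(BJ)/def2-SVP moves the barrier, counted from the separated molecules, by no more than 1.0 kcal/mol, in electronic energy in the gas phase: the two values count as about the same.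

Last comes the medium, with two continuum models for each of two solvents. At B3LYP-D3(BJ)/def2-SVP, in electronic energy, a conductor-like polarizable continuum model of acetonitrile in place of the gas phase raises the barrier, counted from the separated molecules, by 3.4 kcal/mol, and at B3LYP-D3(BJ)/def2-SVP, in electronic energy, the SMD (solvation model based on density) continuum model of acetonitrile in place of the gas phase raises the barrier, counted from the separated molecules, by 3.2 kcal/mol. For the other solvent, at B3LYP-D3(BJ)/def2-SVP, in electronic energy, a conductor-like polarizable continuum model of toluene in place of the gas phase raises the barrier, counted from the separated molecules, by 1.8 kcal/mol, and at B3LYP-D3(BJ)/def2-SVP, in electronic energy, the SMD (solvation model based on density) continuum model of toluene in place of the gas phase raises the barrier, counted from the separated molecules, by 2.3 kcal/mol.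

And where does the step lead? The step has a reaction energy of -10.2 kcal/mol between the minima at the two ends of the path, in electronic energy at B3LYP-D3(BJ)/def2-SVP in the gas phase. The calculation also finds a reaction energy of -16.2 kcal/mol between the minima at the two ends of the path, in electronic energy at ωB97M-V/def2-TZVP//B3LYP-D3(BJ)/def2-SVP in the gas phase.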